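On seeing the two structures, the forecaster thought of a three-atom unit adding across a terminal double bond to close a ring. The reaction as drawn is `[CH2:3]=[N+:9]=[N-:1].COC[CH:5]=[CH2:2]>>COC[C@H:5]1[CH2:3][N:9]=[N:1][CH2:2]1`. Two new bonds are needed: C3-C5 forms between the carbon end of the three-atom unit and the inner carbon of the double bond, and N1-C2 forms between the outer nitrogen and the methylene end. The product `COC[CH:5]1[CH2:3][N:9]=[N:1][CH2:2]1` is a five-membered ring that carries the methoxymethyl group on C5.

The forecaster reasoned that the oxygen, standing one carbon away from the double bond, would disturb it only weakly. It reasoned that the barrier should therefore be close to that of a plain terminal alkene. The forecaster argued that counting from the complex would spare part of the cost of bringing two molecules together, yet it expected a rigid transition state to keep the free-energy climb from being small. On the lengths, the forecaster judged that the carbon end of the three-atom unit would be the more nucleophilic one, so it expected the carbon-carbon contact to be the shorter of the two. The nitrogen contact to the unsubstituted end should then be the longer one. The forecaster pictured both contacts as still long compared with finished bonds and both partners as little bent, and it concluded that the transition state would come early.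

Now to the computed result, beginning with names: partner A is `[CH2:3]=[N+:9]=[N-:1]`, which bears N1, C3 and N9, and partner B is `[CH2:2]=[CH:5]COC`, which bears C2 and C5. In the calculation, the path has a single stage, and the reacting atoms form a ring of five atoms at the saddle point. The carbon-carbon contact comes up next. The optimised saddle point has a C3-C5 distance of 2.22 Å at the transition state, which goes on to a C3-C5 distance of 1.54 Å at the product end of the path. On this length, the blind forecast of 2.25 Å for C3-C5 at the transition state is 0.03 Å longer than the calculated value and counts as a hit. The other new contact shows an N1-C2 distance of 2.33 Å, and it ends as an N1-C2 distance of 1.49 Å at the product end of the path. The blind forecast of 2.45 Å for N1-C2 at the transition state is 0.12 Å longer than the calculated value and counts as a hit.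

Lengths say where the atoms are; bond orders say what has changed between them. A word on definitions: by bond order is meant the Wiberg bond order in the IAO basis, by charge the IAO charge, at B3LYP-D3(BJ)/def2-SVP. By that measure C3-C5 has covered 36% of the way to its product bond order at the transition state, and N1-C2 has covered 30% of the way to its product bond order. Across both, on average the two forming bonds stand at 33% of their change in bond order. The old double bond of partner B still has a C5-C2 bond order of 1.60. Regarding the position of the saddle point along the path, the blind forecast that the transition state would be early holds: the transition state is early.

What does it cost to reach this geometry? For the energies, what follows is free energy (low modes after Grimme, 1 M) at B3LYP-D3(BJ)/def2-TZVP on geometries from B3LYP-D3(BJ)/def2-SVP in the gas phase wherever nothing else is named, with each barrier counted from the complex of the two partners. Bending the two partners is one part of the bill, and here the electronic distortion energy of partner A at B3LYP-D3(BJ)/def2-SVP in the gas phase, 18.0 kcal/mol, is larger than that of partner B, 7.9 kcal/mol. Against that cost stands an electronic interaction energy of -14.7 kcal/mol between the two distorted partners at the transition state at B3LYP-D3(BJ)/def2-SVP in the gas phase. The end of the path is reached with a reaction energy in free energy (low modes after Grimme, 1 M) between the minima at the two ends of the path at B3LYP-D3(BJ)/def2-TZVP//B3LYP-D3(BJ)/def2-SVP in the gas phase that comes to -19.6 kcal/mol. The choice of functional matters too, and the barrier in free energy (low modes after Grimme, 1 M) above the complex of the two partners in the gas phase, always with the saddle point and the minima on both sides as optimised at B3LYP-D3(BJ)/def2-SVP, comes to 20.1 kcal/mol at B3LYP-D3(BJ)/def2-SVP, 22.3 kcal/mol at M06-2X/def2-TZVP, 19.0 kcal/mol at PBE0-D3(BJ)/def2-TZVP, 21.8 kcal/mol at ωB97M-V/def2-TZVP and 20.9 kcal/mol at B3LYP-D3(BJ)/def2-TZVP. As for the height of the climb, the blind forecast of 22.0 kcal/mol for the barrier in free energy (low modes after Grimme, 1 M) above the complex of the two partners at B3LYP-D3(BJ)/def2-TZVP//B3LYP-D3(BJ)/def2-SVP in the gas phase lies 1.1 kcal/mol over the calculated value and counts as a hit. For steps of this kind the more reliable ωB97M-V/def2-TZVP puts the reaction energy about 12 kcal/mol lower than B3LYP-D3(BJ)/def2-TZVP does, which would make it about -32 kcal/mol in free energy for this step.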